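`C[Si](C)(C)[C:6](=[O:2])[CH:3]=[C:1]=[O:9].C[C:4]#[CH:5]>>C[Si](C)(C)[c:6]1[o:2][cH:5][c:4](C)[c:1](=[O:9])[cH:3]1`

`c1cc([C:6]([CH:3]=[C:1]=[O:9])=[O:2])ccn1.C[C:4]#[CH:5]>>C[c:4]1[c:1](=[O:9])[cH:3][c:6](-c2ccncc2)[o:2][cH:5]1`

The pair shown is made of two reactions of a single class: each time, from left to right as drawn, a [4+2] cycloaddition of an alpha-oxoketene with an alkyne to a 4H-pyran-4-one.

The trimethylsilyl member and the 4-pyridyl member share one partner on the left-hand side, the alkyne `[CH:5]#[C:4]C`, with its triple bond between C4, which bears the methyl group, and C5, which bears hydrogen. The other partner in each is an alpha-oxoketene: the carbonyl carbon C6, double-bonded to O2, is joined through C3 to the ketene carbon C1, which is double-bonded to O9. The right-hand side of each reaction is a single molecule with a six-membered ring that holds one oxygen atom. Two new bonds link the partners in both members: O2-C5 forms and C1-C4 forms. Between the atoms already bonded, C5-C4 drops to a double bond, O2-C6 drops to a single bond, C3-C1 drops to a single bond, and C6-C3 rises to a double bond. The one group that is changed is the substituent on C6: trimethylsilyl, bonded through silicon, in the trimethylsilyl member, and 4-pyridyl, bonded through the ring carbon opposite the pyridine nitrogen, in the 4-pyridyl member. On the left-hand side it stands directly on C6, an atom whose bonds change. On the right-hand side it stands on that same atom, now a ring member between O2 and C3.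

A difference of 1.0 kcal/mol or less is too close to call; above that, the lower reaction energy is the more negative or less positive one; the four reaction energies are electronic energies, computed at B3LYP-D3(BJ)/def2-SVP; either member's reaction energy is a difference between the separate, relaxed molecules of the two sides: right-hand side less left-hand side; the structures of reactants and products were optimised once, in the gas phase, and both media use them.

The reaction energies in the gas phase are -66.7 kcal/mol (the trimethylsilyl member) and -63.1 kcal/mol (the 4-pyridyl member); the two differ by 3.6 kcal/mol, with the trimethylsilyl member the lower.

In a conductor-like polarizable continuum model of acetonitrile the trimethylsilyl member shows a reaction energy of -65.5 kcal/mol, the 4-pyridyl member one of -61.9 kcal/mol; the difference comes to 3.6 kcal/mol, and the lower value belongs to the trimethylsilyl member.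

The 4-pyridyl member's reaction energy less the trimethylsilyl member's equals the energy of an exchange on paper, in which the 4-pyridyl member's reaction runs forwards and the trimethylsilyl member's backwards.

On going from the gas phase to the conductor-like model of acetonitrile the reaction energy of the trimethylsilyl member shifts by +1.2 kcal/mol, the one of the 4-pyridyl member by +1.2 kcal/mol: the difference stays at +3.6 kcal/mol, the same to the tenth.

Within the class (335 counted pairs from 231 reactions), this change of medium shifts a reaction energy by 0.9 kcal/mol and the difference within a pair by 0.4 kcal/mol, median sizes; in eight pairs out of ten the difference changes by at most 1.1 kcal/mol; a lower member is named in the gas phase in 218 pairs; in the conductor-like model of acetonitrile that member stays lower in 197, gives way in 1, and the call is too close in 20; this pair is one of the pairs counted for the class.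

For one more pair from the class, the difference in the gas phase serves as the estimate in the conductor-like model of acetonitrile, to within 1.1 kcal/mol eight times out of ten; the lower member stays the lower in 197 of 218 pairs that can be ranked; a difference changes by 0.4 kcal/mol in the median, a reaction energy on its own shifts by 0.9 kcal/mol: at least twice as much; the 1.1 kcal/mol reflects how the differences scatter, not how accurate the continuum model is.

The rule holds exactly here: the difference is the same to the tenth at both settings; in the gas phase as in the conductor-like model of acetonitrile, the lower reaction energy belongs to the trimethylsilyl member.

How often such an estimate holds was counted on some computed cases of the class; for further cases it may hold less often.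

With the geometries unchanged, a better level, ωB97M-V/def2-TZVP, gives gas-phase reaction energies of -60.8 kcal/mol for the trimethylsilyl member and -56.1 kcal/mol for the 4-pyridyl member.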